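The bonds that have to break in `C[c:2]1[n:3][n:6][n:7](-c2cc(F)cc(F)c2)[n:8]1>>C[C:2]#[N+:8][N-:7]c1cc(F)cc(F)c1.[N:3]#[N:6]` are C2-N3 and N7-N6, and no bond forms between atoms that were apart in the reactant. Take the reactant, `C[c:2]1[n:3][n:6][n:7](-c2cc(F)cc(F)c2)[n:8]1`, around its five-membered tetrazole ring. C2 carries the methyl group and is joined to N3 and N8; N3 is joined to N6, N6 to N7, and N7 to N8. N7 carries the aryl group, a phenyl ring with two fluorine atoms, while N3, N6 and N8 carry no substituent. The methyl group stays on C2 and the aryl group stays on N7, and no bond to either substituent stands among those that change. Each of the atoms C2, N3, N6 and N7 loses one ring neighbour, and N8 is the one ring atom that keeps both of its neighbours, C2 and N7.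

Cutting the ring at these two places leaves two pieces of unequal size. One holds N3 and N6 alone. These neighbours leave as dinitrogen, `[N:3]#[N:6]`, in which N6-N3 is drawn as a triple bond. The other keeps the chain of C2, N8 and N7, with the methyl group at one end and the aryl group at the other: `C[C:2]#[N+:8][N-:7]c1cc(F)cc(F)c1`. In this drawn product C2-N8 is a triple bond, N8 bears a formal positive charge and N7 a formal negative charge. One molecule thus gives two, a nitrile imine and dinitrogen, in a single step. How high does the path reach between these structures?

Energies are electronic, at B3LYP-D3(BJ)/def2-SVP; the barrier is counted from the minimum at the reactant end of the path; each number in a solvent rests on single points at the gas-phase geometries and is set against the gas phase; 0.5 kcal/mol or less counts as about the same. The calculation arrives at a barrier of 37.6 kcal/mol in the gas phase. In the conductor-like model acetonitrile raises the barrier by 0.6 kcal/mol and toluene raises it by 0.5 kcal/mol: the second counts as about the same as in the gas phase. The two ring bonds that break, C2-N3 and N7-N6, lie on either side of the pair N3 and N6. In SMD acetonitrile raises the barrier by 1.4 kcal/mol and toluene raises it by 1.1 kcal/mol. For acetonitrile SMD leaves the barrier 0.8 kcal/mol above the conductor-like model's, the larger of the two gaps between the models. By charge is meant the IAO charge. The labelled atoms are C2, N3, N6, N7 and N8, the ring atoms of the drawn tetrazole; at them C2-N3 and N7-N6 break, and C2-N8 and N6-N3 become the triple bonds of the drawn products. Signs aside, the labelled atoms bear 0.48 e less charge at the transition state than at the reactant end of the path. Take 100 steps computed alike whose labelled atoms bear over 0.10 e less charge, signs aside, at the transition state: acetonitrile in the conductor-like model lowers the barrier in 31 of them, leaves it about the same in 36 and raises it in 33; this step is among the 33 with the higher barrier; in SMD acetonitrile raises this step's barrier.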